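A two-carbon chain carrying a fluorinated benzene ring sits on the sulfur, next to a hydrogen and a silicon, in the step drawn as `Fc1cccc(CC[S@@H+:1][SiH2-:6])c1>>Fc1cccc(CC[S:1][SiH3:6])c1`. The step drawn here, read from left to right, is a shift of a hydrogen from sulfur to silicon in the Lewis adduct of a silylene with a single thiol molecule, the second half of the insertion into the S-H bond, computed in the gas phase.

The reactant `Fc1cccc(CC[SH+:1][SiH2-:6])c1` has three bonds at S1: one to a methylene carbon of the chain, one to Si6 and one to H1. S1 carries the formal positive charge and Si6 the formal negative charge. Si6 holds two hydrogens besides its bond to S1. The chain puts two methylene carbons between S1 and the six-membered ring, and the fluorine stands meta to the chain, with one ring carbon between the two substituted positions. In the product `Fc1cccc(CC[S:1][SiH3:6])c1`, S1 has two bonds, one to the methylene carbon and one to Si6, and neither atom carries a formal charge. The S1-H1 bond breaks and the Si6-H1 bond forms, as H1 passes from S1 to Si6, which then holds three hydrogens.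

No structure was relaxed in a solvent model: each such model acts on the gas-phase geometries as they are; every barrier here is an electronic energy at B3LYP-D3(BJ)/def2-SVP; barriers are heights above the reactant at its lowest located minimum. This step's barrier stands at 15.7 kcal/mol in the gas phase and at 18.0 kcal/mol in a conductor-like polarizable continuum model of toluene: a change of +2.3 kcal/mol. Across the 141 steps counted in this class, the shift of the barrier has +2.0 kcal/mol as its median and +1.5 kcal/mol to +2.4 kcal/mol as the span of eight in ten; this step, itself counted, lies within that span. Where a further step of this class comes in, add 2.0 kcal/mol to its barrier in the gas phase to estimate the one in the conductor-like model of toluene; that estimate has a margin of 0.5 kcal/mol, the farthest that the span runs from its median; the margin is as wide as the shift scatters in the class and says nothing of a model's accuracy. For the step at hand, 15.7 kcal/mol plus 2.0 kcal/mol gives 17.7 kcal/mol; in the conductor-like model of toluene the calculation finds 18.0 kcal/mol; the gap, 0.3 kcal/mol, lies inside the margin; the barrier in the gas phase, left as it is, lies 2.3 kcal/mol from the value computed in the conductor-like model of toluene.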